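Start with what sits on the reacting atoms in `[CH:3]#[N+:8][S-:9].c1coc([C:4]2=[CH:2]CCC2)n1>>c1coc([C@@:4]23CCC[C@@H:2]2[S:9][N:8]=[CH:3]3)n1`. The step drawn here, read from left to right, is a 1,3-dipolar cycloaddition of a nitrile sulfide to an alkene.

The nitrile sulfide `[CH:3]#[N+:8][S-:9]` is a chain of three heavy atoms. C3 carries one hydrogen and a triple bond to N8, N8 carries the formal positive charge, and S9, at the other end, carries the formal negative charge. The alkene `[CH:2]1=[C:4](c2ncco2)CCC1` is a cyclopentene with its double bond between C4 and C2. C4 carries an oxazole ring, joined through the ring carbon that lies between oxygen and nitrogen, and C2 carries one hydrogen. Each of these two alkene carbons also has a methylene group of the five-membered ring beside it, and a third methylene group links those two.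

Two bonds form in this step. C3-C4 joins the carbon end of the nitrile sulfide to the alkene carbon with the oxazole, and S9-C2 joins the sulfur end to the alkene carbon with the hydrogen. C4-C2 drops to a single bond. C3-N8, a triple bond in the nitrile sulfide as drawn, is a double bond in the product. Nitrogen and sulfur stay bonded to each other, and the formal charges on N8 and S9 are gone.

The product `[CH:3]1=[N:8][S:9][C@H:2]2CCC[C@@:4]12c1ncco1` has a new five-membered ring made of C3, N8, S9, C2 and C4, fused to the cyclopentane ring along C4-C2. C4 now bears the oxazole, C3, C2 and a methylene group; C2 bears S9, C4, a methylene group and its hydrogen; C3 keeps its hydrogen.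

Counted from the separated molecules: electronic energies, gas phase, geometries from B3LYP-D3(BJ)/def2-SVP throughout. -9.2 kcal/mol: by so much this step's barrier moves from B3LYP/def2-SVP, 12.8 kcal/mol, to B3LYP-D3(BJ)/def2-SVP, 3.6 kcal/mol. Over 453 steps of the class, computed alike, that change has a median of -9.6 kcal/mol; its middle eight tenths run from -11.5 kcal/mol to -7.5 kcal/mol: this step lies inside that span. For a next step of this class computed alike: add the class's median to the barrier at B3LYP/def2-SVP and allow for 2.1 kcal/mol: so near the sum came to the barrier at B3LYP-D3(BJ)/def2-SVP in eight of ten or more of these steps. On this step itself 12.8 kcal/mol with the median added gives 3.2 kcal/mol, 0.4 kcal/mol from the 3.6 kcal/mol at B3LYP-D3(BJ)/def2-SVP: within that allowance.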